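The three nitrogens of the azide `N#CC[N:3]=[N+:7]=[N-:6]` form a chain: N3 bears the cyanomethyl group, N7 stands in the middle with the formal positive charge, and N6 is the bare end with the formal negative charge. The cyanomethyl group reaches N3 through a methylene carbon that also holds the cyano group. The alkyne `C[C:5]#[C:1]C1CCCC1` has two different ends: C5 bears a methyl group and C1 a cyclopentyl ring, and neither carbon bears a hydrogen. Each new bond runs from an end of the azide chain to a carbon of the alkyne, and two pairings are open. Path 1 is drawn as `N#CC[N:3]=[N+:7]=[N-:6].C[C:5]#[C:1]C1CCCC1>>C[c:5]1[n:3](CC#N)[n:7][n:6][c:1]1C1CCCC1`: N3-C5 and N6-C1 form, and the methyl group comes to stand on the ring carbon beside the substituted nitrogen, in `Cc1c(C2CCCC2)nnn1CC#N`. Path 2 is drawn as `N#CC[N:3]=[N+:7]=[N-:6].C[C:5]#[C:1]C1CCCC1>>C[c:5]1[n:6][n:7][n:3](CC#N)[c:1]1C1CCCC1`: N3-C1 and N6-C5 form, and the cyclopentyl ring comes to stand on the ring carbon beside the substituted nitrogen, in `C[c:5]1[n:6][n:7][n:3](CC#N)[c:1]1C1CCCC1`. Each product is a five-membered triazole ring. In both products N7 lies between N3 and N6, and the paths differ only in which alkyne carbon stands next to N3.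

From these structures the forecaster reasoned that methyl and cyclopentyl would differ only slightly as donors. It thought that C1 would be marginally richer and that this would tilt the electronics faintly toward path 2. The forecaster judged that the contact between the alkyne substituent and the cyanomethyl arm on N3 should decide the matter. On path 1 the small methyl on C5 would lie beside that arm, while the cyclopentyl ring on C1 would sit next to the bare N6. On path 2 the ring would have to press against the arm across the forming N3-C1 bond, and that repulsion should add to the barrier. The forecaster thought that the flexible ring could turn a hydrogen toward the arm and that this would trim the penalty. The forecaster expected that path 1 would have the lower barrier.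

Here the level is ωB97M-V/def2-TZVP//B3LYP-D3(BJ)/def2-SVP in the gas phase, energies are told in electronic energy and a barrier is measured from the separated molecules, save where something else is named. The blind forecast that path 1 would have the lower barrier does not hold: the barrier in electronic energy above the separated molecules at ωB97M-V/def2-TZVP//B3LYP-D3(BJ)/def2-SVP in the gas phase on path 2, 19.1 kcal/mol, and that on path 1, 19.4 kcal/mol, are about the same.

Each of these barriers belongs to a saddle point, and the structures of the two saddle points come next. Two distances describe the saddle point of path 1, and N6-C1 at the transition state of path 1, 2.15 Å, is shorter than N3-C5, 2.28 Å. By bond order is meant the Wiberg bond order in the IAO basis, at B3LYP-D3(BJ)/def2-SVP. With that measure, N3-C5 stands at 19% of its change in bond order at the transition state of path 1, and N6-C1 stands at 23% of its change in bond order. Path 2 has the same two kinds of contact with the alkyne ends exchanged, and N6-C5 at the transition state of path 2, 2.11 Å, is shorter than N3-C1, 2.30 Å. Its bond orders read as follows in the same terms: N3-C1 stands at 18% of its change in bond order at the transition state of path 2, and N6-C5 stands at 24% of its change in bond order. Both saddle points can now be placed along their paths: the transition state is early in both paths.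

With the geometries in view, the question of the energies returns. The barrier in electronic energy above the separated molecules at ωB97M-V/def2-TZVP//B3LYP-D3(BJ)/def2-SVP in the gas phase of path 1 and that of path 2 lie 0.3 kcal/mol apart, which counts as about the same. Path 2 and path 1 lie too close to name a winner. The two product sides can be set beside each other in the same way: the reaction energy in electronic energy between the separate, relaxed molecules of the two sides at ωB97M-V/def2-TZVP//B3LYP-D3(BJ)/def2-SVP in the gas phase on path 2, -73.5 kcal/mol, and that on path 1, -74.1 kcal/mol, are about the same. A second pair of barriers comes from the method used for the geometries, and the barrier in electronic energy above the separated molecules at B3LYP-D3(BJ)/def2-SVP in the gas phase on path 2, 13.0 kcal/mol, and that on path 1, 13.5 kcal/mol, are about the same.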